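`C[C@@:1]1([CH:9]=O)[CH:4]=[CH:5][CH:3]=[C:7]1c1ccccc1`

Let us start with what sits on the five-membered carbon ring. C1 carries a methyl group and a formyl group, whose carbon is C9, and its ring neighbour C7 carries a phenyl group. C4, C5 and C3 each bear a hydrogen. We write the step out: `C[C@@:1]1([CH:9]=O)[CH:4]=[CH:5][CH:3]=[C:7]1c1ccccc1>>C[C:1]1=[CH:4][CH:5]=[CH:3][C@:7]1(c1ccccc1)[CH:9]=O`. Comparing the two sides, we see that C9-C7 forms and C9-C1 breaks. The ring bonds change with them: C1-C4 rises to a double bond, C7-C3 drops to a single bond, C3-C5 rises to a double bond and C5-C4 drops to a single bond. On the right C7 carries the phenyl and the formyl group, and C1 keeps the methyl group. As drawn, from left to right, this step is a [1,5]-sigmatropic shift of an acyl group around a cyclopentadiene ring.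

What would one expect from these structures? The forecaster reasoned that a formyl carbon should be among the better migrating groups. It argued that the pi system of the formyl group could lie over the ring and reach C1 and C7 at once. It expected the barrier to stay well below what an alkyl shift would need. The forecaster thought the phenyl on C7 would lose its conjugation once C7 lost its ring double bond, and it expected this to push the transition state a little toward the product side. It judged the overall energy change to be small, and it concluded that the transition state should be central. The forecaster pictured C9 bridging C1 and C7 at the saddle point. It expected C9-C1 to break and C9-C7 to form in concert, along one continuous stage.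

Now to the path. Energies are given in electronic energy at B3LYP-D3(BJ)/def2-SVP in the gas phase and a barrier is counted from the minimum at the reactant end of the path, unless something else is named. Charges are IAO charges and bond orders are Wiberg bond orders in the IAO basis. We begin with C9, held between C7 and C1: once 51% of the stretch of the path in which the bonds change lies behind, the electronic energy at B3LYP-D3(BJ)/def2-SVP in the gas phase has come to 17.2 kcal/mol above the minimum at the reactant end of the path; C9-C7 measures 1.92 Å (bond order 0.42), C9-C1 measures 1.91 Å (0.42). Where does the transition state lie? The transition state lies at 52% of the stretch of the path in which the bonds change. How high is the climb? The calculation finds a barrier that comes to 17.1 kcal/mol above the minimum at the reactant end of the path, in electronic energy at ωB97M-V/def2-TZVP//B3LYP-D3(BJ)/def2-SVP in the gas phase. Beside it stands a barrier that comes to 17.1 kcal/mol above the minimum at the reactant end of the path, in electronic energy at B3LYP-D3(BJ)/def2-SVP in the gas phase. The blind forecast of 22.0 kcal/mol for the barrier in electronic energy above the minimum at the reactant end of the path at B3LYP-D3(BJ)/def2-SVP in the gas phase turned out 4.9 kcal/mol too high. As for the position of the saddle point, the blind forecast that the transition state would be central holds: at the transition state the two forming and breaking bonds stand, on average, at 53% of their change in bond order; under 40% counts as early and over 60% as late, so it is central; the per cent of the stretch measures something else, the place on the way. The blind forecast that the path would run in one stage holds: the path has a single stage.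

Do C9-C7 and C9-C1 change together or one after the other? The forecast that the two bonds would change together along the path is left without a verdict here. C9-C7 reaches half of its change at 53% of the stretch of the path in which the bonds change, and C9-C1 reaches half of its change at 48% of that stretch.

Then we turn to C9-C7 and C9-C1 once more: once 97% of the stretch of the path in which the bonds change lies behind, the electronic energy at B3LYP-D3(BJ)/def2-SVP in the gas phase has come to 7.2 kcal/mol above the minimum at the reactant end of the path; C9-C7 measures 1.59 Å (bond order 0.85), C9-C1 measures 2.24 Å (0.09). The path goes on beyond the point at 97% of that stretch: the energy there is still 2.2 kcal/mol above the minimum at the product end of the path. The step comes out with a reaction energy of 5.0 kcal/mol between the minima at the two ends of the path, in electronic energy at B3LYP-D3(BJ)/def2-SVP in the gas phase.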